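`C[C:7](=[O:8])[SiH2:9]c1ccccn1`

Two bonds to account for, Si9-O8 and Si9-C7, and the step that holds them is `C[C:7](=[O:8])[SiH2:9]c1ccccn1>>C[C:7][O:8][SiH2:9]c1ccccn1`. The step drawn here, read from left to right, is a 1,2-shift of silicon from carbon to oxygen in an acylsilane.

On the left stands `C[C:7](=[O:8])[SiH2:9]c1ccccn1`, where C7 is a carbonyl carbon: O8 is doubly bonded to it, a methyl group sits on it, and Si9 is its third neighbour. The silicon end of Si9-C7 carries two hydrogens and a pyridine ring, joined through the ring carbon next to the ring nitrogen. In this molecule O8 and Si9 are linked through C7 alone, so the new bond closes across a three-atom chain, O8, C7, Si9. On the right stands `C[C:7][O:8][SiH2:9]c1ccccn1`, an isomer of the left-hand molecule, with one molecule on each side of the arrow. Its C7 is a carbene carbon, drawn with no formal charge. Si9-O8 is the new bond on this side, and it makes O8 the bridge between C7 and Si9. Si9-C7 is gone, so C7 and Si9 share no bond here. C7-O8 drops to a single bond. O8 has one neighbour on the left and two on the right; C7 has three on the left and two on the right.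

The level is B3LYP-D3(BJ)/def2-SVP in the gas phase, for geometries and harmonic frequencies too; for both reaction energies the reactant side's energy is taken off the product side's: a difference between the reactant and the product, each at its lowest located minimum; throughout this class one molecule becomes another; 298.15 K, every species an ideal gas at 1 atm. In electronic energy the reaction energy is 33.5 kcal/mol, in free energy 32.9 kcal/mol: this step's correction comes to -0.6 kcal/mol. For the 14,077 computed steps of whatever class in which one molecule becomes another, the largest with 26 non-hydrogen atoms, the middle one of the corrections is 0.0 kcal/mol; four in five stay between -1.7 kcal/mol and +2.8 kcal/mol; so a step of no known class is estimated by its electronic reaction energy unchanged, with 2.8 kcal/mol as the margin. Within the class, over 105 counted steps, the correction has its median at -0.8 kcal/mol; -1.5 kcal/mol to -0.1 kcal/mol holds four of five; this step lies inside that range. The reaction energy in free energy of a further step of this class is estimated by its electronic reaction energy less 0.8 kcal/mol, the margin being 0.7 kcal/mol, that range's farthest reach from its median; it is the correction's spread that the margin measures: how accurate the reaction energy is at this level is another matter. Here the rule by the count of molecules leaves 33.5 kcal/mol as it stands, and the calculation gives 32.9 kcal/mol: a gap of 0.6 kcal/mol, inside that rule's margin of 2.8 kcal/mol. With the class known, 33.5 kcal/mol less 0.8 kcal/mol comes to 32.7 kcal/mol, which leaves 0.2 kcal/mol to the computed 32.9 kcal/mol, inside the class's margin of 0.7 kcal/mol; of the two the class's rule lands nearer.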